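Which bonds have to be made and broken in the step `CC[C@:4](CC(F)(F)F)([CH2:5]C)[S@@:3](C)=[O:9]>>CC/[C:4](CC(F)(F)F)=[CH:5]/C.C[S:3][OH:9]`, and what stands on each of its two sides?

As drawn, from left to right, this step is a sulfoxide syn elimination.

The bond to be made is H5-O9, and the two bonds to be broken are H5-C5 and C4-S3. C5-C4, a single bond in the reactant, rises to a double bond in the product. The left side is one molecule, `CCC(CC)(CC(F)(F)F)[S@@](C)=O`, a sulfoxide whose sulfur, S3, bears a methyl group and is drawn with a double bond to O9. C4, the carbon bonded to S3, is quaternary: besides S3 and C5 it bears an ethyl group and a trifluoroethyl group. C5 is the methylene carbon of a second ethyl group, so it bears a methyl group, and H5 is one of its two hydrogens. The right side is two molecules. One is the alkene `C/[CH:5]=[C:4](/CC)CC(F)(F)F`, in which C4 keeps its ethyl and trifluoroethyl groups and C5 keeps its methyl group and one hydrogen; as drawn, the methyl group on C5 stands trans to the ethyl group on C4. The other is `C[S:3][OH:9]`, a sulfenic acid, in which O9 is bonded to the former H5 and the sulfur-oxygen bond is drawn single.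

The two reaction energies told here are taken between the separate, relaxed molecules of the two sides, as the product side's energy less the reactant side's; the geometries, the harmonic frequencies and the energies all come from one level, B3LYP-D3(BJ)/def2-SVP in the gas phase; in this class one molecule becomes two; free energies are for ideal gases at 298.15 K, each species at 1 atm. The electronic reaction energy of this step, 9.0 kcal/mol, becomes -8.1 kcal/mol in free energy: the correction amounts to -17.1 kcal/mol. One molecule ends as two, so vibration has turned into free motion: the entropy term alone comes to -14.9 kcal/mol; beside the entropy term stands -2.2 kcal/mol of zero-point energy and thermal enthalpy. For the 8,144 computed steps of whatever class in which one molecule becomes two, the largest with 24 non-hydrogen atoms, around a median of -15.1 kcal/mol, four in five of the corrections lie from -17.1 kcal/mol to -13.3 kcal/mol; so a step of no known class is estimated by its electronic reaction energy less 15.1 kcal/mol, with 2.0 kcal/mol as the margin. The margin is too narrow for some kinds of splitting, though, which take off about 18 kcal/mol. Within the class, over 93 counted steps, the correction has its median at -15.5 kcal/mol; -17.1 kcal/mol to -14.4 kcal/mol holds four of five; the step told here stands at the lower end of that range. The finer rule puts the reaction energy in free energy of a further step of the class at its electronic reaction energy less 15.5 kcal/mol, margin 1.6 kcal/mol (how far that range reaches from its median); a margin here is on the correction alone, not on the reaction energy's own accuracy. On this step the coarser rule gives -6.1 kcal/mol against -8.1 kcal/mol computed: 2.0 kcal/mol apart, inside the coarser rule's margin of 2.0 kcal/mol. The class's rule, worked likewise: 9.0 kcal/mol less 15.5 kcal/mol gives -6.5 kcal/mol, 1.6 kcal/mol from the computed -8.1 kcal/mol, inside the class's margin of 1.6 kcal/mol; here the class's rule comes nearer.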